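`ClC=[C:9]=[O:1].O=[C:3]=[CH:7]Br`

Bonds to sort out, by label: C7-C9, C3-O1, C7-C3 and C9-O1, all marked on `ClC=[C:9]=[O:1].O=[C:3]=[CH:7]Br>>O=[C:3]1[O:1]/[C:9](=C/Cl)[C@@H:7]1Br`. The step drawn here, read from left to right, is a [2+2] cycloaddition of two ketenes to a 4-alkylidene beta-lactone (the diketene type). On the left stand two separate ketenes. In chloroketene the ketene carbon C9 has a double bond to O1 and another to the neighbouring carbon, which bears chlorine and one hydrogen. In bromoketene the ketene carbon C3 has a double bond to its own oxygen and another to C7, which bears bromine and one hydrogen. On the right stands one molecule with a four-membered ring. C7-C9 is a new bond, and C3-O1 is a new bond. C7-C3 drops to a single bond, and C9-O1 drops to a single bond. In the product C3 is the carbonyl carbon of the ring, and O1 is the ring oxygen between C3 and C9. C9 carries the exocyclic double bond to the chlorine-bearing carbon, drawn with one definite geometry. C7 is a stereocentre, drawn with one definite configuration. Each reaction energy is taken between the separate, relaxed molecules of the two sides; both levels are run on one set of geometries, from B3LYP-D3(BJ)/def2-SVP; the energies are electronic, in the gas phase. For this step the calculation gives a reaction energy of -36.4 kcal/mol at B3LYP-D3(BJ)/def2-SVP and of -30.7 kcal/mol at B3LYP-D3(BJ)/def2-TZVP; that is a shift of +5.7 kcal/mol. In this class, with 134 steps counted, the median shift is +6.4 kcal/mol and eight of ten fall between +5.9 kcal/mol and +7.2 kcal/mol; not among those counted, this step lies under that span. As to a further step of the class, the estimate of the reaction energy at B3LYP-D3(BJ)/def2-TZVP is the value at B3LYP-D3(BJ)/def2-SVP plus 6.4 kcal/mol; 0.8 kcal/mol is the margin, as far as that span reaches from the median; that margin is on the change of level alone. Applied to this step, the rule turns -36.4 kcal/mol into -30.0 kcal/mol (plus 6.4 kcal/mol); the value computed at B3LYP-D3(BJ)/def2-TZVP is -30.7 kcal/mol; the difference, 0.7 kcal/mol, is inside the margin; a step beyond the span's end nearer the median can still lie inside the margin, which is the span's longer side. On the same geometries the more reliable ωB97M-V/def2-TZVP gives this step a reaction energy of -36.3 kcal/mol.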